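We put the bonds on the board straight away: in `C[CH2:8]/[N:9]=[CH:7]\[CH3:5]>>C[CH:8]=[N+:9]=[CH-:7].[CH4:5]`, C5-H8 has to be made, and C5-C7 and C8-H8 have to be broken. C8-N9 rises to a double bond. Let us read the left side atom by atom. The chain runs from a methyl group to C8, from C8 to N9, from N9 to C7 and from C7 to the methyl carbon C5. C8 carries H8 and a second hydrogen, and C7 carries one hydrogen. N9 is singly bonded to C8 and doubly bonded to C7.

Now the right side, where two molecules stand. One is methane, `[CH4:5]`, which holds C5 and H8. The other is `[CH-:7]=[N+:9]=[CH:8]C`, in which C8, N9 and C7 form a chain of two double bonds, with a formal positive charge on N9 and a formal negative charge on C7. So C5 leaves C7 and picks up H8 from C8, and one molecule becomes two. C7 and N9 lie between C5 and C8 in the chain.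

What we want from the calculation is a walk along this path, from the reactant end to the product end. We fix the terms for that walk: the level is B3LYP-D3(BJ)/def2-SVP in the gas phase and the energies are given in electronic energy, unless something else is named; a barrier is counted from the minimum at the reactant end of the path. Bond orders are Wiberg bond orders in the IAO basis. Along the path the bonds change in one stage. At each stop we read the length and bond order of C5-H8, C5-C7 and C8-H8, with the energy beside them.

We look at H8, C5 and C8. 24% into the stretch of the path in which the bonds change, the electronic energy at B3LYP-D3(BJ)/def2-SVP in the gas phase stands at 57.8 kcal/mol above the minimum at the reactant end of the path; C5-H8 is 1.96 Å long (bond order 0.05), C5-C7 is 2.17 Å long (0.80), C8-H8 is 1.08 Å long (0.90).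

Where does the transition state lie on this stretch? The transition state lies at 64% of the stretch of the path in which the bonds change. What do C5-H8, C5-C7 and C8-H8 look like there? 64% into the stretch of the path in which the bonds change, the electronic energy at B3LYP-D3(BJ)/def2-SVP in the gas phase stands at 86.7 kcal/mol above the minimum at the reactant end of the path; C5-H8 is 1.43 Å long (bond order 0.48), C5-C7 is 2.45 Å long (0.36), C8-H8 is 1.35 Å long (0.49). How high is the transition state? The calculation finds an 86.7 kcal/mol barrier in electronic energy above the minimum at the reactant end of the path at B3LYP-D3(BJ)/def2-SVP in the gas phase, and beside it stands a 93.3 kcal/mol barrier in electronic energy above the minimum at the reactant end of the path at ωB97M-V/def2-TZVP//B3LYP-D3(BJ)/def2-SVP in the gas phase. What kind of transition state is this? Judged by how far the bond changes have come, the transition state is central.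

We stay with H8 and look at C5 and C8 once more, along with C7. 98% into the stretch of the path in which the bonds change, the electronic energy at B3LYP-D3(BJ)/def2-SVP in the gas phase stands at 62.4 kcal/mol above the minimum at the reactant end of the path; C5-H8 is 1.10 Å long (bond order 0.92), C5-C7 is 2.66 Å long (0.04), C8-H8 is 1.86 Å long (0.06). The point at 98% of that stretch is not the path's end: its energy stands 20.5 kcal/mol above the minimum at the product end of the path. The reaction comes with a 41.9 kcal/mol reaction energy in electronic energy between the minima at the two ends of the path at B3LYP-D3(BJ)/def2-SVP in the gas phase.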